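`C[C:4](=O)[C@@:3]1(C)[CH:1]=[CH:2][C:6](c2ccc(C#N)cc2)=[CH:5]1`

C4-C1 is the bond to be made and C4-C3 the bond to be broken in the reaction `C[C:4](=O)[C@@:3]1(C)[CH:1]=[CH:2][C:6](c2ccc(C#N)cc2)=[CH:5]1>>C[C:4](=O)[C@@H:1]1[C:3](C)=[CH:5][C:6](c2ccc(C#N)cc2)=[CH:2]1`. C4 is the carbonyl carbon of the acetyl group, and that group changes its ring carbon in this step: it stands on C3 in the reactant and on C1 in the product. C3 and C1 are joined directly in the ring, and they stay joined by a single bond on both sides of the arrow.

When C4-C3 breaks, what is left at C3? In the reactant C3 carries four single bonds: to C1, to C5, to C4 and to its methyl group. With C4 gone, C3 has three neighbours and needs a double bond to one of them. The drawn product gives it one: C3-C5 rises to a double bond, and the methyl group stays on C3.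

And when C4-C1 forms, what happens at C1? In the reactant C1 bears a hydrogen and is double-bonded to C2. Once C4 is attached, C1 has four neighbours: C2, C3, C4 and its hydrogen. There is no room left for a double bond at C1, so C1-C2 drops to a single bond.

What do the remaining ring carbons do? C6 holds a double bond on both sides of the arrow, with a new partner: C6-C5 drops to a single bond and C2-C6 rises to a double bond. C5 and C2 each hold one double bond on both sides as well, and each of them also has a new partner.

What stays as it was? The ring is five-membered on both sides of the arrow, with two double bonds in it. The aryl ring stays on C6, with its cyano group para to that attachment. The carbonyl of the acetyl group stays intact, and its methyl group stays on C4.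

How high is the barrier to this shift of the acetyl group?

No structure was relaxed in a solvent: each number there rests on single points at the gas-phase geometries and is set against the gas phase; energies are electronic, at B3LYP-D3(BJ)/def2-SVP, the barrier counted from the minimum at the reactant end of the path; 0.5 kcal/mol or less counts as about the same.

For this step the calculation gives a barrier of 22.1 kcal/mol in the gas phase.

For acetonitrile, the conductor-like model leaves the barrier unchanged to the tenth of a kcal/mol; SMD lowers it by 0.2 kcal/mol: both count as about the same as in the gas phase.

For toluene, the conductor-like model leaves the barrier unchanged to the tenth of a kcal/mol; SMD leaves it unchanged to the tenth of a kcal/mol: both count as about the same as in the gas phase.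

In the conductor-like model the barrier comes out about the same in acetonitrile and in toluene: 0.0 kcal/mol apart.

By charge is meant the IAO charge.

The labelled atoms as drawn are the ring carbons C1, C2, C3, C5 and C6 and the carbonyl carbon C4: C4-C1 forms, C4-C3 breaks, C3-C5 rises to a double bond, C2-C6 rises to a double bond, C1-C2 drops to a single bond and C6-C5 drops to a single bond.

Signs aside, the labelled atoms bear about as much charge at the transition state as at the reactant end of the path.

In every 100 steps computed alike whose labelled atoms bear about as much charge, signs aside, at the transition state, acetonitrile in the conductor-like model lowers the barrier in 46, raises it in 18 and leaves it about the same in 36: this step belongs to the 36 with about the same barrier; in SMD acetonitrile leaves this step's barrier about the same.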